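`C/[C:1]([CH3:2])=[CH:8]/[CH:5]=[N:3]/c1cccnc1`

H2-N3 forms and H2-C2 breaks in this reaction: `C/[C:1]([CH3:2])=[CH:8]/[CH:5]=[N:3]/c1cccnc1>>C[C:1](=[CH2:2])/[CH:8]=[CH:5]\[NH:3]c1cccnc1`.

As drawn, from left to right, this step is a [1,5] sigmatropic shift of hydrogen from a methyl group, cis to the imine carbon and facing the lone pair of nitrogen, to the nitrogen of a 1-azadiene, giving a dienamine.

On the left is `CC(C)=C/C=N/c1cccnc1`, the imine. Its nitrogen N3 is double-bonded to C5 and carries a pyridine ring, and the C5-N3 double bond is drawn with C8 and that ring trans to each other. C1, at the far end of the chain, is the alkene carbon with two methyl groups. The methyl group drawn cis to C5 is the one built on C2, and it holds H2.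

On the right is `[CH2:2]=[C:1](C)/[CH:8]=[CH:5]\[NH:3]c1cccnc1`, a dienamine and an isomer of the starting imine. Its nitrogen N3 is an amine nitrogen bearing the former H2 and the pyridine ring.

The atoms C2, C1, C8, C5 and N3 make an open chain of five, with H2 bonded at one end on the left and at the other end on the right. The break at H2-C2 leaves C2 as a methylene end. In the drawing, C5-N3 drops to a single bond and C8-C5 rises to a double bond. Along the same chain, C1-C8 drops to a single bond and C2-C1 rises to a double bond. The new C8-C5 double bond is drawn with C1 and N3 cis to each other.

The two reaction energies told here are taken between the reactant and the product, each at its lowest located minimum, as the product side's energy less the reactant side's; the class is one in which one molecule becomes another; energies, geometries and harmonic frequencies alike come from B3LYP-D3(BJ)/def2-SVP, gas phase; 298.15 K, every species an ideal gas at 1 atm. In electronic energy the reaction energy is 1.9 kcal/mol, in free energy 2.7 kcal/mol: this step's correction comes to +0.8 kcal/mol. The entropy term alone comes to +0.2 kcal/mol: as many molecules leave as entered, and what changes is mostly vibration; the rest of the correction, +0.6 kcal/mol, is zero-point energy and thermal enthalpy. Whatever the class, over 14,077 computed steps in which one molecule becomes another, the largest with 26 non-hydrogen atoms, around a median of 0.0 kcal/mol, four in five of the corrections lie from -1.7 kcal/mol to +2.8 kcal/mol; a step of an unknown class can go by its electronic reaction energy alone, give or take 2.8 kcal/mol. +1.2 kcal/mol is the median correction of 71 counted steps of this one class; four in five of them lie from +0.7 kcal/mol to +2.0 kcal/mol; this step lies inside that range. For a further step of the class: add 1.2 kcal/mol to its electronic reaction energy to obtain the one in free energy; margin 0.8 kcal/mol (how far that range reaches from its median); the two margins come from how far the corrections scatter; the error of the level itself is in neither. On this step the coarser rule adds nothing: 1.9 kcal/mol against 2.7 kcal/mol computed, 0.8 kcal/mol apart, inside the coarser rule's margin of 2.8 kcal/mol. The class's rule on this step: 1.9 kcal/mol plus 1.2 kcal/mol gives 3.1 kcal/mol, 0.4 kcal/mol from the computed 2.7 kcal/mol, inside the class's margin of 0.8 kcal/mol; of the two the class's rule lands nearer.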